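I begin with the drawing: `c1c(cccc1)-c1ccc(cc1)Cn1c2ncc[n:7]c2c(=O)c(c1)C(=O)O.[CH3:2][Br:6]>>c1c(C(O)=O)c(=O)c2[n+:7]([CH3:2])ccnc2n1Cc1ccc(-c2ccccc2)cc1.[Br-:6]`. N7 is a ring nitrogen of the substrate. Its ring neighbours are a carbon bearing hydrogen and a fusion carbon. That fusion carbon is bonded to the ring carbon that carries the ketone oxygen. A carboxylic acid group stands on the ring carbon beside that one. A second nitrogen sits in the same six-membered ring as N7. C2 is the methyl carbon of the bromomethane. It carries three hydrogens and Br6. One bond must form, N7-C2. One bond must break, C2-Br6. I read N7 as positively charged in the product, with Br6 as bromide.

In kind, the step is a displacement of halide from an alkyl halide by a pyridine-type ring nitrogen.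

What can the structures tell me? The forecaster reasoned that N7 would be a poor nucleophile. It reasoned that the second ring nitrogen would withdraw electron density from N7. The forecaster expected the ketone and the acid to withdraw further. It thought the large polarizable framework would stabilize the growing charge. The forecaster judged bromide to be a good leaving group. It argued that the separation of charge would be costly. The forecaster judged that these effects should balance to set the barrier. It concluded that a weak nucleophile and a strongly uphill step should give a late transition state. It expected a greatly stretched bond to bromine and a fairly well developed bond to N7.

Now I commit to the geometry. The reactant has C2-Br6 at 1.94 Å in the path's first minimum. The product has N7-C2 at 1.47 Å in the path's last minimum. The saddle point shows an N7-C2 separation of 1.82 Å and C2-Br6 at 2.62 Å in the transition structure. The guess of 2.00 Å for N7-C2 is 0.18 Å longer than the calculated value. On the bond to bromine, the forecast of 2.47 Å for C2-Br6 is 0.15 Å shorter than the calculated value.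

How far has each bond changed in that picture? GFN2-xTB yielded both the charges and the Wiberg bond orders. I find a bond order of 0.61 for N7-C2 in the transition state and a bond order of 0.28 for C2-Br6.

Which partner gives electrons? The substrate has given up charge at the transition state, and the bromomethane has taken up charge at the transition state.

Last comes the height. A neural network potential named OrbMol v2 yielded the coordinates and energies. The zero is the separate molecules, in gas-phase electronic energy, where nothing else is named. This step carries a barrier of 34.0 kcal/mol. The blind guess of 27.0 kcal/mol for the barrier lies 7.0 kcal/mol under the calculated value. The path began from a single starting conformer. The potential aims to copy ωB97M-V with def2-TZVPD.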